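Notes to self on this step, starting from the drawings. One partner is `N=[C:2]=[NH:1]`: a central carbon, C2, doubly bonded to a nitrogen on each side, and each nitrogen carries one hydrogen. N1 is one of those nitrogens. The other partner is `C=[C:7]=[CH:5][CH3:6]`: C7 is the middle carbon of the cumulated pair of double bonds, with a terminal methylene end on one side and C5 on the other. C5 bears the methyl group, whose carbon is C6, and H6 is one of the methyl hydrogens. The whole change is `N=[C:2]=[NH:1].C=[C:7]=[CH:5][CH3:6]>>[H]/N=[C:2](\[C:7](=C)[CH:5]=[CH2:6])[NH2:1]`.

Bookkeeping from the drawings: C2-C7 forms, N1-H6 forms, C6-H6 breaks. C7-C5 drops to a single bond, C5-C6 rises to a double bond, C2-N1 drops to a single bond. Counting round N1, C2, C7, C5, C6 and H6 gives a ring of six reacting atoms. The product `[H]/N=[C:2](/[NH2:1])[C:7](=C)[CH:5]=[CH2:6]` has an amino group and an imine nitrogen on C2, and C7 now carries a methylene group and a vinyl group.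

What would one expect without any numbers? The forecaster reasoned that neither partner has anything on it that would help, so the barrier should be that of a thermally demanding hydrogen transfer. It thought that the hydrogen transfer would be the harder part of the motion. The forecaster pictured C6-H6 stretching as C6 takes on allylic character, and it expected N1-H6 to form only toward the end, since the nitrogen lone pair would have to line up with the departing hydrogen. The forecaster judged bond making and bond breaking to be roughly balanced, so the transition state should sit in the middle of the path. It expected all of this to run as a single motion with no stop on the way.

Conventions, so I do not mix things up later: what follows is electronic energy at B3LYP-D3(BJ)/def2-SVP in the gas phase wherever nothing else is named, with each barrier counted from the complex of the two partners. Also, charges are IAO charges and bond orders are Wiberg bond orders in the IAO basis.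

Now walk the path from the reactant end. The thing to look at near the start of the stretch is where H6 stands between C6 and N1, and how wide the gap between C2 and C7 is. In the calculation, 1% into the stretch of the path in which the bonds change, the electronic energy at B3LYP-D3(BJ)/def2-SVP in the gas phase stands at 16.8 kcal/mol above the complex of the two partners; C2-C7 is 2.48 Å long (bond order 0.05), N1-H6 is 1.97 Å long (0.04), C6-H6 is 1.10 Å long (0.90).

Next, look at the same distances near the top of the profile, where H6 sits between its two heavy atoms: 49% into that stretch the energy stands at 38.1 kcal/mol; C2-C7 is 2.03 Å long (bond order 0.43), N1-H6 is 1.41 Å long (0.38), C6-H6 is 1.31 Å long (0.50).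

How high is the top? For the climb the calculation gives a 38.3 kcal/mol barrier in electronic energy above the complex of the two partners at B3LYP-D3(BJ)/def2-SVP in the gas phase. On the same geometries, the second level gives a 45.0 kcal/mol barrier in electronic energy above the complex of the two partners at ωB97M-V/def2-TZVP//B3LYP-D3(BJ)/def2-SVP in the gas phase. On the height: the blind forecast of 31.0 kcal/mol for the barrier in electronic energy above the complex of the two partners at B3LYP-D3(BJ)/def2-SVP in the gas phase came out 7.3 kcal/mol too low.

Where on the path is the saddle point? On its position: the blind forecast that the transition state would be central does not hold: judged by how far the bond changes have come, the transition state is early.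

Which of the two bonds to H6 goes when? On the sequence: the forecast that C6-H6 would change before N1-H6 along the path stays open: the calculation does not settle it.

And the course of the path as a whole: the forecast that the path would run in one stage holds: along the path the bonds change in one stage.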